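Let me read the drawing: `COC[C@@H:1]1[C:5](=O)[CH:6]=[C:2]1C(F)(F)F>>COC/[CH:1]=[C:2](/C(F)(F)F)[CH:6]=[C:5]=O`. On the left I see a four-membered ring. C1 carries the methoxymethyl group and one hydrogen, and it is a stereocentre. Next to it, C2 carries the trifluoromethyl group. C5, the other neighbour of C1, is the carbonyl carbon. C6 carries one hydrogen. It sits between C5 and C2, and the ring double bond joins it to C2. So the two substituents stand on adjacent ring carbons, and the carbonyl group stands on the other side of C1.

On the right I see an open chain. The methoxymethyl group is still on C1. The trifluoromethyl group is still on C2. The oxygen is still on C5. A double bond now joins C1 and C2, and the drawing fixes its geometry. Another double bond joins C6 and C5, and C5 keeps its double bond to oxygen.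

As drawn, from left to right, this step is an electrocyclic ring opening of a cyclobutenone to a vinylketene.

Now I commit to the list of bonds. C5-C1 breaks. That is the only bond lost, and no bond forms. C2-C1 rises to a double bond. C5-C6 rises to a double bond. C6-C2 drops to a single bond. So all four ring bonds are involved. Neither substituent appears in that list, and I keep that in mind.

What would someone expect from the structures alone? I take the blind forecast. The forecaster pictured a single concerted twisting of the ring. The forecaster expected one saddle with nothing in between, so the path should run in one stage. The forecaster reasoned that the ring would be partly twisted at the saddle, so the transition state should be central. The forecaster thought that openings of this kind would need heating. It argued that the weak donor on C1 would trim the barrier only slightly, and it guessed a height from that.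

Now the calculation. I need a convention for the energies. The level is B3LYP-D3(BJ)/def2-SVP in the gas phase and the energies are given in electronic energy, unless something else is named; a barrier is counted from the minimum at the reactant end of the path. I need one for the bonds as well. Bond orders are Wiberg bond orders in the IAO basis.

The bond to watch is C5-C1, the one that breaks. I look at it near the top of the climb. 50% into the stretch of the path in which the bonds change, the electronic energy at B3LYP-D3(BJ)/def2-SVP in the gas phase stands at 25.6 kcal/mol above the minimum at the reactant end of the path; C5-C1 is 2.07 Å long (bond order 0.45).

Where exactly is the saddle? The transition state lies at 52% of the stretch of the path in which the bonds change. And the breaking bond on its own scale? C5-C1 is half changed at 47% of that stretch. Now the position of the saddle. The blind forecast that the transition state would be central holds: judged by how far the bond changes have come, the transition state is central.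

How high is the saddle? The climb comes out as a barrier of 25.7 kcal/mol in electronic energy above the minimum at the reactant end of the path at B3LYP-D3(BJ)/def2-SVP in the gas phase. Beside it stands a barrier of 29.3 kcal/mol in electronic energy above the minimum at the reactant end of the path at ωB97M-V/def2-TZVP//B3LYP-D3(BJ)/def2-SVP in the gas phase. On the height, the blind forecast of 30.0 kcal/mol for the barrier in electronic energy above the minimum at the reactant end of the path at B3LYP-D3(BJ)/def2-SVP in the gas phase lies 4.3 kcal/mol over the calculated value.

And the shape of the whole path? The blind forecast that the path would run in one stage holds: along the path the bonds change in one stage.

I cross to the other side of the saddle and look at C5-C1 again. 97% into the stretch of the path in which the bonds change, the electronic energy at B3LYP-D3(BJ)/def2-SVP in the gas phase stands at 12.6 kcal/mol above the minimum at the reactant end of the path; C5-C1 is 2.51 Å long (bond order 0.10). The point at 97% of that stretch is not the path's end: its energy stands 17.9 kcal/mol above the minimum at the product end of the path. The calculation gives a reaction energy in electronic energy between the minima at the two ends of the path at B3LYP-D3(BJ)/def2-SVP in the gas phase that comes to -5.3 kcal/mol.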